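The question: which bonds are made and broken, and between which labelled atoms, in `C[N+:2](C)([O-:4])[CH2:1]/[CH:6]=[CH:3]/c1ccccc1Cl>>C[N:2](C)[O:4][C@H:3](c1ccccc1Cl)[CH:6]=[CH2:1]`? The step drawn here, read from left to right, is a [2,3]-Meisenheimer rearrangement of an allylic amine oxide.

The bond to be made is C3-O4, and the bond to be broken is C1-N2. Two further bonds change their order: C3-C6 drops to a single bond, and C6-C1 rises to a double bond.

The reactant is `C[N+:2](C)([O-:4])[CH2:1]/[CH:6]=[CH:3]/c1ccccc1Cl`. Its nitrogen, N2, carries a formal positive charge and four substituents: two methyl groups, the oxygen O4 and the methylene carbon C1. O4 carries the formal negative charge, and N2 is its one bonded neighbour. C1 is joined to C6, and C6 is joined to C3 by a double bond drawn trans, with C1 at one end and the aromatic ring at the other. C6 and C3 each bear one hydrogen. The aromatic ring on C3 is a benzene ring with a chlorine on the ring carbon next to the one bonded to C3. The reacting atoms form an open chain of five, in the order O4, N2, C1, C6, C3, and the new bond joins the two ends of that chain. The nitrogen-oxygen bond stays in place, as do the two methyl groups on N2.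

The product, an isomer of the reactant, is `[CH2:1]=[CH:6][C@H:3]([O:4][N:2](C)C)c1ccccc1Cl`. What is new in it is the carbon-oxygen bond at C3 and the terminal double bond between C6 and C1. C3 is now a stereocentre, drawn as one enantiomer, bearing hydrogen, the chlorophenyl ring, O4 and C6, and N2 is neutral and has lost its bond to C1.

Counted from the reactant at its lowest located minimum; in this class one molecule passes through the saddle point; all at B3LYP-D3(BJ)/def2-SVP in the gas phase, the geometries and harmonic frequencies too. Added here is the change in zero-point energy, the energy that a molecule's vibrations keep even at absolute zero. The barrier goes from 8.6 kcal/mol in electronic energy to 6.9 kcal/mol with zero-point energy: by -1.7 kcal/mol. In the 33 reactions counted for this class the median correction is -1.5 kcal/mol, four in five from -1.7 kcal/mol to -0.9 kcal/mol. Taking 1.5 kcal/mol off the electronic barrier of each of these reactions gave the one with zero-point energy to within 0.6 kcal/mol in at least four cases in five: the margin to keep. What the median correction gives here, 7.1 kcal/mol, misses the computed 6.9 kcal/mol by 0.2 kcal/mol: inside the margin. On the same geometries the more reliable ωB97M-V/def2-TZVP gives this step an electronic barrier of 20.5 kcal/mol.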